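Student: How high is the barrier when this ketene meets the aldehyde, and how much does the number depend on the level of theory?

Tutor: Let us start with what is drawn. In `O=[C:5]=[CH:3]F`, C3 carries the fluorine and a hydrogen and is doubly bonded to C5, which is doubly bonded to its own oxygen. In `C[Si](C)(C)OC[CH:7]=[O:4]`, C7 is the aldehyde carbon, doubly bonded to O4, and next to it stands a methylene group bearing the oxygen of the trimethylsilyl ether. Two bonds must form: C3-C7 joins the two carbons, and C5-O4 joins the ketene carbon to the aldehyde oxygen. C3-C5 drops to a single bond, and C7-O4 drops to a single bond. The product `C[Si](C)(C)OC[C@@H]1OC(=O)[C@H]1F` carries a four-membered ring as drawn.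

The saddle point of this step and the minima on both sides were optimised at B3LYP-D3(BJ)/def2-SVP, and each other level is a single point on those geometries. How high is the barrier at the level of the geometries? What do the other two levels give? How far apart do the numbers lie?

Energies are given in electronic energy at B3LYP-D3(BJ)/def2-SVP in the gas phase, unless something else is named, and a barrier is counted from the separated molecules. The optimised saddle point has a barrier of 5.6 kcal/mol in electronic energy above the separated molecules at B3LYP-D3(BJ)/def2-SVP in the gas phase. One single point supplies a barrier of 8.0 kcal/mol in electronic energy above the separated molecules at M06-2X/6-31G(d)//B3LYP-D3(BJ)/def2-SVP in the gas phase. The other single point supplies a barrier of 10.9 kcal/mol in electronic energy above the separated molecules at ωB97X-D/6-311+G(d,p)//B3LYP-D3(BJ)/def2-SVP in the gas phase.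

Now look at the whole step, from the two starting molecules to the ring product. The calculation arrives at a reaction energy in electronic energy between the separate, relaxed molecules of the two sides at B3LYP-D3(BJ)/def2-SVP in the gas phase that comes to -47.1 kcal/mol. Next comes a reaction energy in electronic energy between the separate, relaxed molecules of the two sides at M06-2X/6-31G(d)//B3LYP-D3(BJ)/def2-SVP in the gas phase that comes to -52.4 kcal/mol. The last entry is a reaction energy in electronic energy between the separate, relaxed molecules of the two sides at ωB97X-D/6-311+G(d,p)//B3LYP-D3(BJ)/def2-SVP in the gas phase that comes to -47.8 kcal/mol.

You asked how much the level matters, so let us return to the barrier and take the levels in the same order. Set against B3LYP-D3(BJ)/def2-SVP, M06-2X/6-31G(d)//B3LYP-D3(BJ)/def2-SVP raises the barrier, counted from the separated molecules, by 2.4 kcal/mol, both in electronic energy in the gas phase. Next, set against B3LYP-D3(BJ)/def2-SVP, ωB97X-D/6-311+G(d,p)//B3LYP-D3(BJ)/def2-SVP raises the barrier, counted from the separated molecules, by 5.3 kcal/mol, both in electronic energy in the gas phase.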